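The forecaster could see the structures, the bonds that change and what was asked; it could see no number of the calculation. The reaction as drawn: `c1(/C=C/c2nc3c(n2C[N:1](CC)CC)cccc3)ccccc1.[CH2:6](C(=O)NC)[Cl:4]>>C(NC)([CH2:6][N+:1](CC)(CC)Cn1c(/C=C/c2ccccc2)nc2c1cccc2)=O.[Cl-:4]`. The change drawn is a substitution of halide by a tertiary amine.

Reading the drawing: N1 carries two ethyl groups and a methylene that is bonded to a ring nitrogen. C6 sits between Cl4 and the amide carbonyl carbon. N1-C6 forms and C6-Cl4 breaks, so two neutral reactants give a cation with a four-bonded N1 and a chloride anion.

The forecaster reasoned that making ions from two neutral partners would be poorly rewarded and would cost energy at the barrier. It reasoned that the amide carbonyl should help, since its low-lying acceptor orbital would mix with the breaking bond. The forecaster thought the amide hydrogen could lean toward the departing chloride and carry some of its growing negative charge. Both effects should lower the barrier relative to a simple alkyl chloride. Against this, the forecaster argued that the two ethyl groups and the ring-bearing methylene on N1 would resist close approach. It also judged that the lone pair on N1 should be somewhat less basic because of the electron-withdrawing ring nitrogen on its methylene. The forecaster concluded that the barrier would come from a balance of these opposing effects. For the geometry, the forecaster expected C6-Cl4 to be stretched well beyond its normal length, since substantial ionisation should be needed before the charge could be stabilised. It expected N1-C6 to be somewhat long for a late transition state, because the amine should be unable to approach closely and the activated carbon should need less compression.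

The structures and energies are those of a neural network potential named OrbMol v2. Here barriers start from the complex of both partners, as gas-phase free energy (298 K, 1 atm, low modes treated after Grimme), where nothing else is named. The computation yields a 36.0 kcal/mol barrier. The blind guess of 24.0 kcal/mol for the barrier was 12.0 kcal/mol too low. A single starting conformer lies behind the barrier.

Next, the geometry around C6. For the three reacting atoms the computed structure has N1-C6-Cl4 at 170° in the transition state. The charges and the Wiberg bond orders are from GFN2-xTB. The two changing bonds come to an N1-C6 bond order of 0.36 at the transition state and a C6-Cl4 bond order of 0.50. For the partners, the substrate has given up charge at the saddle point and the chloroacetamide has taken up charge at the saddle point.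

Now the lengths. For the bond that breaks, the computed structures have C6-Cl4 of length 1.79 Å at the start of the path and a C6-Cl4 distance of 2.33 Å at the transition state. The guess of 2.30 Å for C6-Cl4 lay 0.03 Å too short. For the bond that forms, the computed structures have N1-C6 at 1.51 Å in the path's last minimum and an N1-C6 distance of 2.03 Å in the transition structure. The forecast of 2.02 Å for N1-C6 turned out 0.01 Å too short. The potential approximates ωB97M-V with def2-TZVPD.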